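`Cc1nnc([S@+]([O-])C[C:5](c2ccc(Br)cc2)=[O:4])s1.[RuH2:3]<-1<-2(<-[P](C(C)C)(C(C)C)CC[NH:6]2CC[P]1(C(C)C)C(C)C)<-[C-]#[O+]`

On both sides of this step the bromophenyl ring stays on C5, the sulfinyl group with its thiadiazole ring stays on the methylene next to C5, and the unnamed hydride stays on Ru3. The partners are a ketone and a ruthenium dihydride complex: `Cc1nnc([S@+]([O-])C[C:5](c2ccc(Br)cc2)=[O:4])s1.[RuH2:3]<-1<-2(<-[P](C(C)C)(C(C)C)CC[NH:6]2CC[P]1(C(C)C)C(C)C)<-[C-]#[O+]>>Cc1nnc([S@+]([O-])C[C@@H:5](c2ccc(Br)cc2)[O-:4])s1.[RuH+:3]<-1<-2(<-[NH:6](CC[P]2(C(C)C)C(C)C)CC[P]1(C(C)C)C(C)C)<-[C-]#[O+]`

The step is the shift of a hydride from a pincer complex of ruthenium to a carbonyl group, as far as the ion pair. The two drawn molecules form one complex at the start, and by the drawing, C5-H3 forms, and Ru3-H3 breaks. A neural network potential named OrbMol v2 yielded the energies and geometries. At the start Ru3 bears carbon monoxide and an amine pincer with two diisopropylphosphino arms. This is one step of the cycle, from a complex treated as already formed. The metal also carries H3 and the unnamed hydride, N6 carries H6, and the carbonyl group of the ketone joins C5 to O4. In the end drawing, O4 carries the negative charge, ruthenium carries the positive charge, and C5 is a new stereocentre bearing the former H3.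

The forecaster had the drawing, the kind of step, the method and a note on the starting form, and no number. The forecaster reasoned that the hydrides on Ru3 pushed strongly on each other and that carbon monoxide, the only acceptor there, left the phosphine arms and the amine to enrich the metal, which made H3 very hydridic and Ru3-H3 weak from the start. It judged the ketone a good acceptor, with the bromoaryl ring drawing electrons modestly and the sulfinyl group, bearing its electron-poor thiadiazole, making C5 more electrophilic still. It expected H6 on N6 to hold O4 and steady the developing alkoxide as charge separated, and it predicted a low barrier and an early saddle point, with some cost left for reorienting the ketone and for separating charge in the gas phase. At that saddle point it pictured C5-H3 still long and Ru3-H3 only a little stretched. For the end it counted a new carbon-hydrogen bond, a strong contact between H6 and O4 and a compact ion pair as gains, and it allowed that the sulfinyl oxygen might touch the cationic metal at the vacated site and that the alkoxide might lean towards Ru3. Against these it set the penalty the gas phase puts on charge separation, and it judged the step mildly downhill.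

The calculation followed H3 from Ru3 to C5. OrbMol v2 imitates ωB97M-V/def2-TZVPD; a small network trained at this level on like steps corrected its electronic energies. The electronic energies include no zero-point energy, and a hydrogen moves in this step. Barriers count from the first minimum, in gas-phase electronic energy. The step requires a climb of 7.1 kcal/mol to the saddle point. The barrier starts from a single conformer and arrangement of the partners, and a lower one may exist. For the barrier the guess was 7.0 kcal/mol, 0.1 kcal/mol too low. The step ends 2.2 kcal/mol above its start, which leaves 4.9 kcal/mol for the reverse step. The guess for end minus start, -4.0 kcal/mol, was 6.2 kcal/mol too low.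

The geometry turns on H3, held between Ru3 and C5. At the saddle point C5-H3 stands at 1.64 Å, and at the transition state Ru3-H3 is 1.79 Å. The guess for C5-H3 in the transition structure, 1.60 Å, came out 0.04 Å too short, and for Ru3-H3 at the saddle the guess was 1.85 Å, 0.06 Å too long. The angle Ru3-H3-C5 is 145° at the saddle, and Ru3-N6 comes to 2.19 Å at the saddle. At the transition state O4···H6 measures 1.94 Å, and the angle N6-H6-O4 measures 150° in the transition structure. N6-H6 is 1.03 Å at the saddle, and O4-C5 is 1.25 Å at the transition state. At the end H6 is still on N6 and holds O4, and the two ions lie together as a pair, and at the end H3 still bridges to Ru3, although the drawing gives no bond. No bond lengths are given for the start and the end, as too few were checked.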